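Let us begin with what stands on the reacting atoms. On the left of the board we draw `CC(=O)[CH:6]=[N+:7]=[N-:2]`. There C6 bears one hydrogen and a carbonyl group that carries a methyl group. C6 is double-bonded to N7, which has a formal positive charge, and N7 is double-bonded to the end atom N2, which has a formal negative charge. Beside it we draw `CC[CH:9]=[C:4](C)C`. Here C9 bears one hydrogen and an ethyl group, while its double-bond partner C4 bears two methyl groups and no hydrogen. The whole change, written out, is `CC(=O)[CH:6]=[N+:7]=[N-:2].CC[CH:9]=[C:4](C)C>>CC[C@@H:9]1[C@@H:6](C(C)=O)[N:7]=[N:2][C:4]1(C)C`.

As drawn, from left to right, this step is a 1,3-dipolar cycloaddition of a diazo compound to an alkene.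

Reading across the arrow, we find two new bonds, C6-C9 and N2-C4. On the right C9 still bears its ethyl group, C6 still bears the carbonyl group, and C4 still bears both methyl groups. The drawn ring has five atoms, and going around it we meet C6, N7, N2, C4 and C9. The formal charges on N7 and N2 are gone. C6-N7 drops to a single bond, and C9-C4 drops to a single bond.

We fix our terms now, ahead of the walk along the path. The bond orders are of Wiberg's kind, in the IAO basis. Unless something else is named, an energy here is an electronic energy at B3LYP-D3(BJ)/def2-SVP in the gas phase and a barrier is counted from the complex of the two partners.

Where, then, does the transition state lie? The transition state comes at 38% of the stretch of the path in which the bonds change. There we look at the pair C6 and C9 and at the pair N2 and C4: the point at 38% of the stretch of the path in which the bonds change has an electronic energy at B3LYP-D3(BJ)/def2-SVP in the gas phase of 22.0 kcal/mol above the complex of the two partners, with 2.27 Å for C6-C9 (bond order 0.34), 2.19 Å for N2-C4 (0.33). At the transition state the reacting atoms form a ring of five atoms, and the shape is s-trans: the non-reacting carbonyl group on C6 has its oxygen on the side of its bond to C6 away from the double bond C6-N7.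

Which of C6-C9 and N2-C4 has come further at that point? At the transition state, C6-C9 and N2-C4 are about equally far along.

The climb comes out as a 22.0 kcal/mol barrier in electronic energy above the complex of the two partners at B3LYP-D3(BJ)/def2-SVP in the gas phase. Beside it stands a 25.2 kcal/mol barrier in electronic energy above the complex of the two partners at ωB97M-V/def2-TZVP//B3LYP-D3(BJ)/def2-SVP in the gas phase.

Do C6-C9 and N2-C4 change together, or one after the other? Along the path C6-C9 and N2-C4 change together. The path has a single stage.

Now we return to the atoms C6, C9, N2 and C4, this time inside the ring: the point at 99% of the stretch of the path in which the bonds change has an electronic energy at B3LYP-D3(BJ)/def2-SVP in the gas phase of 13.7 kcal/mol below the complex of the two partners, with 1.62 Å for C6-C9 (bond order 0.93), 1.63 Å for N2-C4 (0.88). At 99% of that stretch the path is not yet at its end: the energy there lies 6.3 kcal/mol above the minimum at the product end of the path. For the step as a whole, the calculation gives a reaction energy that comes to -20.0 kcal/mol in electronic energy between the minima at the two ends of the path at B3LYP-D3(BJ)/def2-SVP in the gas phase. B3LYP-D3(BJ)/def2-SVP puts this step's reaction energy too high: on the same geometries ωB97M-V/def2-TZVP gives -28.3 kcal/mol.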